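`O=[C:4]=[CH:1]Br.C[Si](C)(C)OC[CH:6]=[O:3]>>C[Si](C)(C)OC[C@H:6]1[C@@H:1](Br)[C:4](=O)[O:3]1`

`O=[C:4]=[CH:1]Cl.C[Si](C)(C)OC[CH:6]=[O:3]>>C[Si](C)(C)OC[C@H:6]1[C@@H:1](Cl)[C:4](=O)[O:3]1`

Read from left to right, both reactions drawn here are of one class: each is a [2+2] cycloaddition of a ketene with a carbonyl compound to a beta-lactone.

The single change between the two structures is the halogen on C1, an atom that gains a bond in the reaction: the bromo member carries a bromine atom there, the chloro member a chlorine atom. All other atoms of the two drawings are the same. In each member, one molecule is a halogenated ketene, in which C1 bears the halogen and one hydrogen and is doubly bonded to C4, and C4 is doubly bonded to its own oxygen. The other molecule, common to both members, is an aldehyde with carbonyl carbon C6 and carbonyl oxygen O3; C6 carries a methylene group whose oxygen is bonded to a trimethylsilyl group. In both reactions, two bonds form: C1-C6 and C4-O3. C1-C4 drops to a single bond, and C6-O3 drops to a single bond. Each product is a beta-lactone with a four-membered ring. That ring holds C1, C4, O3 and C6; C4 retains its oxygen as a carbonyl oxygen outside the ring, C1 retains the halogen, and C6 retains the silyl ether side chain.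

The zero of both barriers is the separated molecules; the kind of energy and the medium stay the same throughout: electronic energy, in the gas phase; no structure is optimised anew for either level: the geometries are those of B3LYP-D3(BJ)/def2-SVP; two barriers that lie 1.0 kcal/mol or less apart count as too close to call.

The bromo member comes to a barrier of 11.9 kcal/mol at B3LYP-D3(BJ)/def2-SVP, the chloro member to one of 9.5 kcal/mol; the chloro member's is the lower by 2.4 kcal/mol.

At ωB97M-V/def2-TZVP, the bromo member has a barrier of 17.3 kcal/mol and the chloro member one of 15.7 kcal/mol; between the two lies a gap of 1.6 kcal/mol, the chloro member being the lower.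

The barriers move by +5.4 kcal/mol for the bromo member and by +6.2 kcal/mol for the chloro member between B3LYP-D3(BJ)/def2-SVP and ωB97M-V/def2-TZVP; the gap, the chloro member's barrier less the bromo member's, goes from -2.4 kcal/mol to -1.6 kcal/mol: a move of 0.8 kcal/mol.

For the 461 pairs counted in this class, which 357 reactions make up, a gap moves by 0.7 kcal/mol in the median where a barrier moves by 4.7 kcal/mol (sizes alone), and by 1.5 kcal/mol or less in eight pairs of ten; 338 of the pairs have a gap that is called at B3LYP-D3(BJ)/def2-SVP: at ωB97M-V/def2-TZVP the order is kept in 306 of these, turned round in 4 and too close to call in 28; the count holds this pair too.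

For a further pair of this class, the estimate of the gap at ωB97M-V/def2-TZVP is the gap at B3LYP-D3(BJ)/def2-SVP, to within 1.5 kcal/mol in eight cases of ten; a barrier by itself moves by 4.7 kcal/mol in the median, at least twice as far as a gap (0.7 kcal/mol); how true either level is lies outside these numbers.

This pair's gap moves by 0.8 kcal/mol, within the 1.5 kcal/mol that eight of ten keep; the chloro member has the lower barrier at B3LYP-D3(BJ)/def2-SVP and at ωB97M-V/def2-TZVP alike: the order holds.

How often such an estimate holds was counted on some computed cases of the class; for further cases it may hold less often.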